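Which bond changes first when this borane meets the triple bond?

Let us begin with the drawing: `CC(=O)OCC[C:3]#[CH:9].C[BH:7]C>>CC(=O)OCC[C:3](=[CH2:9])[B:7](C)C`. C9 is the terminal carbon of the triple bond and carries one hydrogen of its own. C3 is the inner carbon, and it carries a chain of two methylene groups that ends at the oxygen of an ester group. B7 carries two methyl groups and H7. Partner A is `[CH:9]#[C:3]CCOC(C)=O`, which bears C3 and C9, and partner B is `C[BH:7]C`, which bears H7 and B7.

The step drawn here, read from left to right, is a hydroboration of an alkyne by a free monomeric borane, boron and hydrogen adding to one side over four centres.

Now read off the changes. Two bonds form, C3-B7 and C9-H7, and one bond breaks, B7-H7. The product has a double bond between C3 and C9. That leaves some open questions. Which partner gives electrons? How long are the three bonds at the saddle point, and which has come furthest? Where does that point lie on the path?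

Before we go on, a word on terms: by bond order is meant the Wiberg bond order in the IAO basis, by charge the IAO charge, at B3LYP-D3(BJ)/def2-SVP.

Take the direction of electron flow to begin with. The frontier orbitals offer two routes, and the gap from the HOMO of partner B to the LUMO of partner A at B3LYP-D3(BJ)/def2-SVP, 8.6 eV, is larger than the gap from the HOMO of partner A to the LUMO of partner B at B3LYP-D3(BJ)/def2-SVP, 6.7 eV. The charges at the saddle point tell the same part of the story in another form: partner A has given up 0.25 e of charge at the transition state.

Next, the geometry. The optimised saddle point has C3-B7 at 1.81 Å and C9-H7 at 1.91 Å and B7-H7 at 1.24 Å at the transition state. For scale, the ends of the path have B7-H7 at 1.21 Å at the reactant end of the path, C3-B7 at 1.58 Å at the product end of the path and C9-H7 at 1.09 Å.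

How far has each bond come? C3-B7 stands at 46% of its change in bond order at the transition state, C9-H7 stands at 11% of its change in bond order, and B7-H7 stands at 18% of its change in bond order. Your question now has its answer: along the path C3-B7 changes before C9-H7. As for the place on the path, the transition state is early, and the path has a single stage.

Only now do we turn to the energy. Energies are given in free energy (low modes after Grimme, 1 atm) at ωB97M-V/def2-TZVP//B3LYP-D3(BJ)/def2-SVP in the gas phase and a barrier is counted from the complex of the two partners, unless something else is named. How high is the climb? The calculation gives a barrier that comes to 7.5 kcal/mol above the complex of the two partners, in free energy (low modes after Grimme, 1 atm) at ωB97M-V/def2-TZVP//B3LYP-D3(BJ)/def2-SVP in the gas phase.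

And where does the step end? Its end point comes with a -39.3 kcal/mol reaction energy between the minima at the two ends of the path, in free energy (low modes after Grimme, 1 atm) at ωB97M-V/def2-TZVP//B3LYP-D3(BJ)/def2-SVP in the gas phase.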